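The reaction `O=[S@:6](c1c(F)c(F)c(F)c(F)c1F)[O:9][CH2:8][CH:3]=[CH2:2]>>O=[S@@:6](c1c(F)c(F)c(F)c(F)c1F)([CH2:2][CH:3]=[CH2:8])=[O:9]` starts from a sulfur atom, S6, that bears a pentafluorophenyl ring, a doubly bonded oxygen and the singly bonded O9. The ring carbon on S6 is flanked by two carbons that each bear fluorine, and all five free ring positions carry a fluorine atom. In the sulfinate, S6 is drawn with a defined configuration.

As drawn, from left to right, this step is a [2,3] rearrangement of an allyl sulfinate to an allyl sulfone.

What does the chain on O9 look like? O9 is joined to the methylene carbon C8, C8 to the methine carbon C3, and C3 by a double bond to the terminal methylene carbon C2. C8 and C2 each carry two hydrogens, and C3 carries one. The two ends of this allyl chain are thus the atoms at which the chain is bonded to oxygen and the atom that stands open to sulfur.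

Which bonds change? C8-O9 breaks and C2-S6 forms, a new bond from sulfur to carbon. O9-S6 rises to a double bond, so S6 in the sulfone bears two doubly bonded oxygens, the pentafluorophenyl ring and C2. C2-C3 drops to a single bond and C3-C8 rises to a double bond, so C8 is now the terminal methylene carbon.

What do the reacting atoms form at the saddle point? There S6, O9, C8, C3 and C2 form a ring of five atoms.

Geometries from B3LYP-D3(BJ)/def2-SVP; on them electronic energies in the gas phase, barriers from the reactant at its lowest located minimum. The barrier of this step: 37.2 kcal/mol at B3LYP-D3(BJ)/def2-SVP; 29.9 kcal/mol at B3LYP-D3(BJ)/def2-TZVP; the move, -7.3 kcal/mol. For that change the class's median is -7.2 kcal/mol over 38 steps computed alike; eight of ten lie between -7.8 kcal/mol and -6.3 kcal/mol; this step lies inside that span. Take the barrier at B3LYP-D3(BJ)/def2-SVP of a next step computed alike and add the median of its class; the barrier at B3LYP-D3(BJ)/def2-TZVP should lie within 0.9 kcal/mol of that: it held in eight of ten or more of these steps. Taken as it is, this step's barrier at B3LYP-D3(BJ)/def2-SVP misses the one at B3LYP-D3(BJ)/def2-TZVP by 7.3 kcal/mol; adding the median gives 30.0 kcal/mol and leaves 0.1 kcal/mol: within the allowance. The 38 steps counted do not include this step.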